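`[CH:4]#[N+:5][CH2-:9].C/[CH:6]=[CH:3]\C1CCC1`

We have two bonds to make on this board, C4-C6 and C9-C3. Nothing in the drawing breaks outright; C6-C3 drops to a single bond, and C4-N5 drops from a triple to a double bond. Let us write the whole step down: `[CH:4]#[N+:5][CH2-:9].C/[CH:6]=[CH:3]\C1CCC1>>C[C@H:6]1[CH:4]=[N:5][CH2:9][C@H:3]1C1CCC1`. As drawn, from left to right, this step is a 1,3-dipolar cycloaddition of a nitrile ylide to an alkene.

Now we read the partners atom by atom. In `[CH:4]#[N+:5][CH2-:9]` we have a chain of three heavy atoms, C4, N5 and C9, with C4 joined to N5 by a triple bond. N5 bears a positive formal charge and C9 a negative one. C4 carries one hydrogen and C9 carries two. In `C/[CH:6]=[CH:3]\C1CCC1` the double bond runs between C6 and C3. C6 bears a methyl group and C3 bears a saturated ring. That ring has four carbons. The methyl group and the ring are drawn cis across the double bond.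

The new molecule `C[C@H:6]1[CH:4]=[N:5][CH2:9][C@H:3]1C1CCC1` holds a five-membered ring with one nitrogen. Going round it we meet C6, C4, N5, C9 and C3, and the drawing gives C6 and C3 a defined configuration. The methyl group stays on C6 and the saturated ring stays on C3.

Three matters stay open for us: the place of the transition state on the path, how far the bond changes have come there, and the height of the climb. We fix our conventions now: unless something else is named, barriers are counted from the complex of the two partners and given in electronic energy, in the gas phase, at B3LYP-D3(BJ)/def2-SVP. Bond orders are Wiberg bond orders in the IAO basis.

Where does the transition state lie? The transition state comes at 34% of the stretch of the path in which the bonds change. At that place we look at C4-C6 and C9-C3: at 34% of the stretch of the path in which the bonds change, the electronic energy at B3LYP-D3(BJ)/def2-SVP in the gas phase is 10.8 kcal/mol above the complex of the two partners, with C4-C6 at 2.40 Å (bond order 0.25), C9-C3 at 2.47 Å (0.25). How far have the bond changes come at the transition state? Judged by how far the bond changes have come at the transition state, 25% on average (under 40% early, over 60% late), the transition state is early; the per cent of the stretch says where it lies on the way, which is another measure.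

How high is the climb? The calculation gives a 10.8 kcal/mol barrier in electronic energy above the complex of the two partners at B3LYP-D3(BJ)/def2-SVP in the gas phase. Beside it stands a 12.7 kcal/mol barrier in electronic energy above the complex of the two partners at ωB97M-V/def2-TZVP//B3LYP-D3(BJ)/def2-SVP in the gas phase.

The path runs in one stage. We turn again to C4-C6 and C9-C3: at 96% of the stretch of the path in which the bonds change, the electronic energy at B3LYP-D3(BJ)/def2-SVP in the gas phase is 47.9 kcal/mol below the complex of the two partners, with C4-C6 at 1.67 Å (bond order 0.93), C9-C3 at 1.78 Å (0.91).

The path goes on beyond the point at 96% of that stretch: the energy there is still 16.6 kcal/mol above the minimum at the product end of the path. The step comes with a reaction energy that comes to -64.5 kcal/mol in electronic energy between the minima at the two ends of the path at B3LYP-D3(BJ)/def2-SVP in the gas phase. With the geometries unchanged, a better level, ωB97M-V/def2-TZVP, gives this step a reaction energy of -71.8 kcal/mol.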